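The bonds to make and break can be read from the reaction `OC[c:3]1nc[cH:9][n:8][n:7]1.CCOC(=O)C[C:4]#[CH:2]>>CCOC(=O)C[c:4]1[cH:9]cn[c:3](CO)[cH:2]1.[N:8]#[N:7]`: C3-C2 and C9-C4 form, C3-N7 and N8-C9 break. The step drawn here, read from left to right, is a Diels-Alder reaction of a triazine or pyridazine with an alkyne in which dinitrogen leaves in the same kinetic step. From the saddle point the path followed at this level leads down to the aromatic ring and dinitrogen; at the bicyclic adduct's geometry, far below the saddle point, it crosses a nearly flat shelf, falling only a little, without stopping at a minimum: on this path cycloaddition and loss of dinitrogen are one step.

One reactant, `OC[c:3]1nc[cH:9][n:8][n:7]1`, is a six-membered ring of three nitrogen and three carbon atoms, with N7 and N8 as its adjacent nitrogens. C3 is bonded to N7 and to the third ring nitrogen, and it carries a hydroxymethyl group. C9 is bonded to N8 and to the remaining ring carbon, and it carries a hydrogen. C3 and C9 are linked through N7 and N8 on one path round the ring, and through the third nitrogen and the remaining carbon on the other. The other reactant, `[CH:2]#[C:4]CC(=O)OCC`, is a terminal alkyne. Its end carbon, C2, carries a hydrogen, and C4 carries a methylene group that links it to the ethyl ester group.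

The new ring in `CCOC(=O)C[c:4]1[cH:9]cn[c:3](CO)[cH:2]1` is a pyridine, six-membered with one nitrogen, made of the two alkyne carbons and four atoms of the old ring. In it C3 bears the hydroxymethyl group and is bonded to the ring nitrogen, C2 and C9 each bear a hydrogen, and C4 bears the methylene group with the ester. The C2-C4 triple bond of the alkyne is now a ring bond. N7 and N8 make up `[N:8]#[N:7]`, in which N7-N8 is a triple bond.

Measured from the separated molecules, the two barriers share one level, B3LYP-D3(BJ)/def2-SVP, which also gave geometries and harmonic frequencies; each gas counts as ideal, 1 atm, 298.15 K; in this class two molecules meet at the saddle point. A free energy of activation holds more than the electronic barrier: the changes in zero-point energy and thermal enthalpy, and the entropy change times minus the temperature. In electronic energy the barrier is 15.0 kcal/mol, in free energy 30.6 kcal/mol: this step's correction comes to +15.6 kcal/mol. Two molecules become one unit at the saddle point, so free motion turns into vibration: the entropy term alone comes to +14.7 kcal/mol. With 296 of the class's steps counted the median correction is +14.1 kcal/mol; four in five range from +12.9 kcal/mol to +15.4 kcal/mol; the step told here lies over that range. On a further step of the class add 14.1 kcal/mol to the electronic barrier and keep a margin of 1.3 kcal/mol: that held in at least four of five counted steps. Checked on this step itself: 29.1 kcal/mol from the rule, 30.6 kcal/mol from the calculation, a distance of 1.5 kcal/mol, outside the margin.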